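What exactly happens to this molecule in this step, and how high is its barrier?

Take it from the drawing, and begin with the groups on the reacting atoms: `N#C[C:10]1=[C:5](C#N)[C@@:11]2(c3ccccn3)[CH:7]=[CH:3][C@@H:2]1[CH2:9][CH2:8]2>>N#C[c:10]1[c:5](C#N)[c:11](-c2ccccn2)[cH:7][cH:3][cH:2]1.[CH2:9]=[CH2:8]`. The step drawn here, read from left to right, is a retro-Diels-Alder loss of an alkene from a bicyclooctadiene to an arene. C11 carries a pyridine ring, joined through the carbon next to the ring nitrogen. Its neighbour C5 carries a cyano group, and so does C10, the partner of C5 in a double bond. C2 carries one hydrogen atom and no other group, C7 and C3 carry one hydrogen atom each, and C8 and C9 are methylene groups.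

Now look at the skeleton. C11 and C2 are the two bridgeheads, and three bridges of two carbons each run between them: C5 and C10 with their double bond, C7 and C3 with another double bond, and C8 and C9 joined by a single bond. C11 is bonded to C5, C7 and C8, while C2 is bonded to C10, C3 and C9.

Two bonds break, C11-C8 and C2-C9, and these are the links that tie the saturated bridge to the bridgeheads. That bridge leaves as ethene, `[CH2:9]=[CH2:8]`, and C9-C8 rises to a double bond. C11-C5, C11-C7, C10-C2 and C2-C3 gain double-bond character, while C5-C10 and C3-C7, double in the reactant, drop to bonds of the new ring.

The other product, `N#C[c:10]1[cH:2][cH:3][cH:7][c:11](-c2ccccn2)[c:5]1C#N`, holds that new six-membered benzene ring, made of C11, C5, C10, C2, C3 and C7. On it C11 bears the pyridine ring, C5 and C10 bear the cyano groups, and C2 bears its hydrogen atom.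

On geometries from B3LYP-D3(BJ)/def2-SVP throughout: electronic energies in the gas phase, with barriers from the reactant at its lowest located minimum. The barrier of this step: 31.3 kcal/mol at M06-2X/def2-TZVP; 34.8 kcal/mol at ωB97M-V/def2-TZVP; the move, +3.5 kcal/mol. That move has a median of +3.2 kcal/mol in its class (112 steps computed alike) and runs from +2.9 kcal/mol to +3.5 kcal/mol in eight of ten: this step lies at the upper edge of that span. The barrier at M06-2X/def2-TZVP with the class's median added came within 0.3 kcal/mol of the barrier at ωB97M-V/def2-TZVP in eight of ten or more of these steps: allow for as much on a next step of the class. On this step itself 31.3 kcal/mol with the median added gives 34.5 kcal/mol, 0.3 kcal/mol from the 34.8 kcal/mol at ωB97M-V/def2-TZVP: within that allowance; without the median added the miss is 3.5 kcal/mol; this step is itself among the 112 steps counted.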